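Notes on this cycloaddition, starting from the drawing. One molecule is `CC(=O)/[CH:9]=[N+:5](/C)[O-:6]`. C9 carries the acetyl group and one hydrogen, N5 carries a methyl group and the formal plus charge, and O6 carries the formal minus charge. The two ends of this three-atom unit are C9 and O6, with N5 between them. The other molecule is `CCC[C:4]#[C:7]C`. Its triple bond runs between C4 and C7: C4 carries a propyl group and C7 a methyl group. These two alkyl groups are all that tells the ends of the triple bond apart.

That gives a fork, with two ways to match the ends. Path 2 is drawn as `CC(=O)/[CH:9]=[N+:5](/C)[O-:6].CCC[C:4]#[C:7]C>>CCC[C:4]1=[C:7](C)[O:6][N:5](C)[C@@H:9]1C(C)=O`. Here C9-C4 forms and O6-C7 forms. Path 1 is drawn as `CC(=O)/[CH:9]=[N+:5](/C)[O-:6].CCC[C:4]#[C:7]C>>CCC[C:4]1=[C:7](C)[C@H:9](C(C)=O)[N:5](C)[O:6]1`. Here C9-C7 forms and O6-C4 forms. Each drawn product holds a ring of five atoms: C9, N5, O6, C4 and C7. In both products C9-N5 drops to a single bond, and C4-C7 is drawn as a double bond. The paths differ in which end of the triple bond meets which end of the three-atom unit.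

What would one guess from the structures alone? The forecaster reasoned that C9 would be the more encumbered end of the three-atom unit, with O6 comparatively open. The forecaster reasoned that the propyl end C4 should therefore bond to O6 and that the methyl end C7 should bond to C9. It reasoned that the acetyl group would pull electron density from C9 and make it the electrophilic end. It argued that a propyl group should donate slightly more than a methyl group, and that C7 would then carry the larger share of the high-lying occupied density. The forecaster expected that C7 would be the better partner for C9 on this count too. The forecaster expected that path 1 would have the lower barrier.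

The setting, unless another is named: electronic energy, ωB97M-V/def2-TZVP//B3LYP-D3(BJ)/def2-SVP, the gas phase, with a barrier measured from the separated molecules. On the barriers, the blind forecast that path 1 would have the lower barrier does not hold: the barrier in electronic energy above the separated molecules at ωB97M-V/def2-TZVP//B3LYP-D3(BJ)/def2-SVP in the gas phase on path 1, 12.3 kcal/mol, and that on path 2, 12.0 kcal/mol, are about the same.

Now to the saddle points, one path at a time. Bond orders are Wiberg bond orders in the IAO basis, at B3LYP-D3(BJ)/def2-SVP. At each transition state the reacting atoms form a ring of five atoms, and the carbonyl group on C9 is s-trans, with its oxygen on the side of its bond to C9 away from the double bond C9-N5.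

Take path 2 with its pair C9-C4 and O6-C7. The optimised structure has 2.22 Å for C9-C4 and 2.07 Å for O6-C7 at the transition state of path 2. C9-C4 stands at 33% of its change in bond order, and O6-C7 stands at 32% of its change in bond order. At the transition state of path 2, C9-C4 and O6-C7 are about equally far along.

Path 1 has the other pairing, C9-C7 and O6-C4. Its saddle point shows 2.22 Å for C9-C7 and 2.07 Å for O6-C4 at the transition state of path 1. C9-C7 stands at 32% of its change in bond order, and O6-C4 stands at 32% of its change in bond order. At the transition state of path 1, C9-C7 and O6-C4 are about equally far along.

And where do these structures stand along the way from molecules to product? The transition state is early in both paths.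

Setting the two barriers side by side, the barrier in electronic energy above the separated molecules at ωB97M-V/def2-TZVP//B3LYP-D3(BJ)/def2-SVP in the gas phase of path 2 and that of path 1 lie 0.3 kcal/mol apart, which counts as about the same. Path 2 and path 1 lie too close to name a winner.

Each path runs on to its own product, `CCCC1=C(C)[C@H](C(C)=O)N(C)O1` on path 1 and `CCCC1=C(C)ON(C)[C@@H]1C(C)=O` on path 2. For those two products, the reaction energy in electronic energy between the separate, relaxed molecules of the two sides at ωB97M-V/def2-TZVP//B3LYP-D3(BJ)/def2-SVP in the gas phase on path 1, -50.7 kcal/mol, and that on path 2, -51.0 kcal/mol, are about the same. One more look at the two barriers: the barrier in electronic energy above the separated molecules at B3LYP-D3(BJ)/def2-SVP in the gas phase on path 1, 8.3 kcal/mol, and that on path 2, 7.7 kcal/mol, are about the same.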